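Which groups sit on or next to the reacting atoms? The reaction as drawn is `[CH3:8][OH:7].N#CC/[N:6]=[CH:5]/c1ccccc1>>[CH2:8]=[O:7].N#CC[NH:6][CH2:5]c1ccccc1`.

As drawn, from left to right, this step is an uncatalysed transfer of two hydrogens from an alcohol to an imine.

What does the alcohol bring? It is methanol, `[CH3:8][OH:7]`, and it carries no formal charge. Its oxygen, O7, bears H7 and is bonded to C8. Besides O7, carbon C8 bears H8 and two further hydrogens, and no carbon group stands on it.

What stands at the two ends of the double bond in the imine, `N#CC/[N:6]=[CH:5]/c1ccccc1`? On C5 sit a phenyl ring and one hydrogen. On N6 sits a cyanomethyl group, whose methylene is bonded to N6 and bears the cyano group. This molecule has no formal charge either.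

Which hydrogen goes where? O7-H7 breaks and H7-N6 forms, so H7 passes from the oxygen of the alcohol to the nitrogen of the imine. H8-C8 breaks and H8-C5 forms, so H8 passes from carbon to carbon. That makes two bonds to hydrogen that break and two that form.

What is new in the products? C8-O7 rises to a double bond, which gives formaldehyde, `[CH2:8]=[O:7]`, with two hydrogens on C8 and none on O7. C5-N6 drops to a single bond, which gives the secondary amine `N#CC[NH:6][CH2:5]c1ccccc1`. In it N6 now bears the former H7, and C5 now bears the former H8 beside its original hydrogen. The phenyl ring and the cyano group stand as drawn on both sides of the reaction.

B3LYP-D3(BJ)/def2-SVP, gas phase, for energies, geometries and harmonic frequencies alike; in this class two molecules meet at the saddle point, and both barriers count from the separated molecules.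

Vibrations keep half a quantum each even at absolute zero: the zero-point energy; its change on the way to the saddle point goes into the barrier.

In electronic energy 21.6 kcal/mol, with zero-point energy 19.9 kcal/mol: this reaction's correction comes to -1.7 kcal/mol.

Over 76 counted reactions of the class: a median of -1.3 kcal/mol, -2.0 kcal/mol to -0.7 kcal/mol for four in five.

What to try on a further reaction of the class: take off 1.3 kcal/mol, allow a margin of 0.7 kcal/mol; at least four cases in five stayed inside that.

Here: 20.3 kcal/mol with the median correction, 19.9 kcal/mol by the calculation: 0.4 kcal/mol apart, inside the margin.

How often such an estimate holds was counted on some computed cases of the class; for further cases it may hold less often.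

B3LYP-D3(BJ)/def2-SVP puts this step's electronic barrier too low: on the same geometries ωB97M-V/def2-TZVP gives 32.0 kcal/mol.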